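`[CH:7]#[N+:3][O-:9].COC[C:2](C(C)(C)C)=[S:6]`

What does a chlorine atom in place of the hydrogen on C7 do to the barrier of this ring closure, and to the transition state at the top of that barrier?

The hydrogen member is drawn as `[CH:7]#[N+:3][O-:9].COC[C:2](C(C)(C)C)=[S:6]>>COC[C@:2]1(C(C)(C)C)[O:9][N:3]=[CH:7][S:6]1`. The chloro member keeps `COC[C:2](=[S:6])C(C)(C)C` and takes `[O-:9][N+:3]#[C:7]Cl` in place of `[CH:7]#[N+:3][O-:9]`, and its product is `COC[C@:2]1(C(C)(C)C)[O:9][N:3]=[C:7](Cl)[S:6]1`. In both members C7-S6 forms and O9-C2 forms, and the atoms C2, O9, N3, C7 and S6 close a ring of five. S6-C2 drops to a single bond, and N3-C7 drops from a triple to a double bond.

The one change sits directly on a reacting atom: C7 carries the varied group and gains the bond to S6. O9, the other atom of that molecule to gain a bond, stands two bonds away from C7, through N3. C2 and S6 belong to the molecule that is the same in both members, and the methoxymethyl and tert-butyl groups on C2 are untouched. Three questions are open. How high is each barrier? What does the bond at C7 look like at each saddle point? What does the bond at O9, off the changed atom, look like there?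

For the energies, what follows is electronic energy at ωB97M-V/def2-TZVP on geometries from B3LYP-D3(BJ)/def2-SVP in the gas phase, with each barrier counted from the separated molecules, wherever nothing else is named. Going from the hydrogen member to the chloro member lowers the barrier in electronic energy above the separated molecules at ωB97M-V/def2-TZVP//B3LYP-D3(BJ)/def2-SVP in the gas phase by 4.1 kcal/mol, from 3.6 kcal/mol to -0.5 kcal/mol.

Now each saddle point, taken bond by bond. The bond orders are of Wiberg's kind, in the IAO basis, at B3LYP-D3(BJ)/def2-SVP. The bond that touches the changed atom is the one to inspect at the outset. How long is C7-S6 at each saddle point? C7-S6 at the transition state of the hydrogen member, 2.45 Å, is shorter than that bond at the transition state of the chloro member, 2.55 Å. And how much of its change in bond order has it made? The share of its change in bond order that C7-S6 has made at the transition state of the hydrogen member, 26%, is larger than that at the transition state of the chloro member, 19%.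

What of O9-C2, the new bond that does not touch C7? O9-C2 at the transition state of the hydrogen member, 2.40 Å, is shorter than that bond at the transition state of the chloro member, 2.48 Å. On its progress, the share of its change in bond order that O9-C2 has made at the transition state of the hydrogen member, 20%, and that at the transition state of the chloro member, 16%, are about the same. Within the chloro member, C7-S6 and O9-C2 are about equally far along at the transition state of the chloro member. As for the position on the path, the transition state is early in both members.

The step ends at the ring, with both new bonds in place. How does that ring compare in energy with the separated molecules in each member? The reaction energy in electronic energy between the separate, relaxed molecules of the two sides at ωB97M-V/def2-TZVP//B3LYP-D3(BJ)/def2-SVP in the gas phase for the chloro member, -58.8 kcal/mol, is lower than that for the hydrogen member, -49.0 kcal/mol. On the geometries' own level, the barrier in electronic energy above the separated molecules at B3LYP-D3(BJ)/def2-SVP in the gas phase for the chloro member, -5.0 kcal/mol, is lower than that for the hydrogen member, -0.7 kcal/mol.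

Does the C7-S6 distance at the transition state go along with the barrier here?

In this pair the lower barrier in electronic energy above the separated molecules at ωB97M-V/def2-TZVP//B3LYP-D3(BJ)/def2-SVP in the gas phase goes with the longer C7-S6 distance at the transition state.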